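Notes to self on this fork, starting from the structure as drawn: `C/[C:3](N)=[N:1]\[N:4](C)[C:9](=O)O`. C3 carries a methyl group and an amino group and is double-bonded to N1. N1 is single-bonded to N4, and N4 carries a methyl group and the carboxyl carbon C9. N4-C9 breaks on both paths. So the first question is where C9 lands.

Path 1 is `C/[C:3](N)=[N:1]\[N:4](C)[C:9](=O)O>>C[C:3](N)(/[N:1]=[N:4]/C)[C:9](=O)O`. Here C9-C3 forms and N4-C9 breaks. C3-N1 drops to a single bond and N4-N1 rises to a double bond. The product is `C/[N:4]=[N:1]/[C:3](C)(N)[C:9](=O)O`. Its C3 bears four groups: methyl, amino, carboxyl and N1.

Path 2 is `C/[C:3](N)=[N:1]\[N:4](C)[C:9](=O)O>>C[C@:3]1(N)[N:1]([C:9](=O)O)[N:4]1C`. Here two bonds form, N4-C3 and C9-N1, and N4-C9 breaks. C3-N1 drops to a single bond. The product is `C[N:4]1[N:1]([C:9](=O)O)[C@:3]1(C)N`. Its three-membered ring is made of C3, N1 and N4, and the carboxyl group stands on N1.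

The forecaster reasoned that path 1 would be one shift of the carboxyl group from N4 to C3 and that C9 would bridge the two ends of the chain. It thought that the stable product of path 1 would carry no penalty. The forecaster argued that path 2 would ask for more. It pictured the N4 lone pair attacking C3 and C9 shifting to N1 in the same event. The forecaster judged that a strongly uphill product would pull the transition state of path 2 up with it. The forecaster expected that path 1 would have the clearly lower barrier.

For the energies, energies are given in electronic energy at ωB97M-V/def2-TZVP//B3LYP-D3(BJ)/def2-SVP in the gas phase, unless something else is named, and a barrier is counted from the minimum at the reactant end of the path. The blind forecast that path 1 would have the lower barrier does not hold: the barrier in electronic energy above the minimum at the reactant end of the path at ωB97M-V/def2-TZVP//B3LYP-D3(BJ)/def2-SVP in the gas phase on path 1, 68.3 kcal/mol, and that on path 2, 68.8 kcal/mol, are about the same.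

Now the transition states, where the reacting atoms form a ring of four atoms on each path. By bond order is meant the Wiberg bond order in the IAO basis, by charge the IAO charge, at B3LYP-D3(BJ)/def2-SVP. How far have the changing bonds come? Path 1 has lengths of 1.92 Å for C9-C3 and 1.51 Å for N4-C9 at the transition state of path 1. At the transition state of path 1, N4-C9 is less advanced than C9-C3, and the transition state of path 1 is early.

Path 2 has lengths of 1.59 Å for N4-C3 and 1.71 Å for C9-N1 and 1.49 Å for N4-C9 at the transition state of path 2. At the transition state of path 2, N4-C3 is further along than C9-N1, and at the transition state of path 2, N4-C9 is less advanced than N4-C3. The transition state of path 2 is central.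

Setting the two barriers side by side, the barrier in electronic energy above the minimum at the reactant end of the path at ωB97M-V/def2-TZVP//B3LYP-D3(BJ)/def2-SVP in the gas phase of path 2 and that of path 1 lie 0.5 kcal/mol apart, which counts as about the same. Path 1 and path 2 lie too close to name a winner.

What do the atoms carry at the two saddle points? For the carboxyl carbon, the calculation has C9 with a charge of 0.46 e at the transition state of path 1, and beside it C9 with a charge of 0.59 e at the transition state of path 2. At one end of a new bond on each path, the optimised structures have C3 with a charge of 0.15 e at the transition state of path 1 and C3 with a charge of 0.34 e at the transition state of path 2. The nitrogen that gives up the carboxyl group appears as N4 with a charge of 0.06 e at the transition state of path 1 and N4 with a charge of -0.07 e at the transition state of path 2.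

Now the two products. The reaction energy in electronic energy between the minima at the two ends of the path at ωB97M-V/def2-TZVP//B3LYP-D3(BJ)/def2-SVP in the gas phase on path 1, 19.0 kcal/mol, is lower than that on path 2, 25.5 kcal/mol. At this level the product of path 1 still lies well above its reactant minimum, so the guess that it would carry no penalty does not hold.

Final entry in these notes: path 1 has a 69.4 kcal/mol barrier in electronic energy above the minimum at the reactant end of the path at B3LYP-D3(BJ)/def2-SVP in the gas phase on path 1. Path 2 has a 73.8 kcal/mol barrier in electronic energy above the minimum at the reactant end of the path at B3LYP-D3(BJ)/def2-SVP in the gas phase on path 2.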